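`C[C:5](C)=[S+:4][O-:3].COC(OC)[C:8]#[CH:6]`

Exam question: follow the step drawn below from the reactant end of its path to the product end, and state where its transition state lies and how high its barrier stands.

Answer. Start with the groups on the reacting atoms. C5 carries two methyl groups and is joined by a double bond to S4. S4 bears a formal positive charge and carries O3, which bears a formal negative charge. In the other partner, C6 and C8 are joined by a triple bond. C6 is the terminal carbon and carries one hydrogen. C8 carries a carbon that holds one hydrogen and two methoxy groups. The step as drawn is `C[C:5](C)=[S+:4][O-:3].COC(OC)[C:8]#[CH:6]>>COC(OC)[C:8]1=[CH:6][C:5](C)(C)[S:4][O:3]1`. The step drawn here, read from left to right, is a 1,3-dipolar cycloaddition of a sulfine (a thiocarbonyl oxide) to an alkyne.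

Two bonds form, C5-C6 and O3-C8. On the left of the arrow C5 and C6 are unconnected, as are O3 and C8, while on the right each pair is joined by a single bond. C5-S4 drops to a single bond. C6-C8 is a triple bond on the left of the arrow and a double bond on the right. The formal charges on S4 and O3 are absent on the right. The product drawn has a ring of five atoms. Read round that ring, the sequence is O3, S4, C5, C6, C8 and back to O3. The methyl groups and the methoxy groups stand outside the bonds that change.

For the path, barriers are counted from the complex of the two partners; unless something else is named they are given in electronic energy, in the gas phase, at B3LYP-D3(BJ)/def2-SVP. Bond orders are Wiberg bond orders in the IAO basis.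

The atoms to watch are those that the new bonds join. For C5-C6 and O3-C8, the calculation finds that at 2% of the stretch of the path in which the bonds change the electronic energy at B3LYP-D3(BJ)/def2-SVP in the gas phase is 13.4 kcal/mol above the complex of the two partners, with C5-C6 at 2.60 Å (bond order 0.06), O3-C8 at 2.54 Å (0.06).

Where does the transition state lie? The transition state lies at 38% of the stretch of the path in which the bonds change. At that saddle point the reacting atoms form a ring of five atoms.

How high does the transition state stand? The calculation gives a barrier of 22.9 kcal/mol in electronic energy above the complex of the two partners at B3LYP-D3(BJ)/def2-SVP in the gas phase. Beside it stands a barrier of 29.5 kcal/mol in electronic energy above the complex of the two partners at ωB97M-V/def2-TZVP//B3LYP-D3(BJ)/def2-SVP in the gas phase.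

How far have the two forming bonds come at that saddle point? The two forming bonds have made 32% of their change in bond order at the transition state, on average: by that measure (under 40% early, over 60% late) it is early; where it lies on the way, in per cent of the stretch, is another measure. Along the path the bonds change in one stage.

For C5-C6 and O3-C8 once more, at 73% of the stretch of the path in which the bonds change the electronic energy at B3LYP-D3(BJ)/def2-SVP in the gas phase is 1.4 kcal/mol below the complex of the two partners, with C5-C6 at 1.74 Å (bond order 0.86), O3-C8 at 1.81 Å (0.74). At 73% of that stretch the path is not yet at its end: the energy there lies 51.8 kcal/mol above the minimum at the product end of the path. The step has a reaction energy in electronic energy between the minima at the two ends of the path at B3LYP-D3(BJ)/def2-SVP in the gas phase that comes to -53.2 kcal/mol. A basis as small as def2-SVP describes oxidised sulfur poorly. On the same geometries the more reliable ωB97M-V/def2-TZVP gives this step a reaction energy of -44.8 kcal/mol.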